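The question is how far the barrier of the step `C[N-:4][N+:7]#[C:3]C(F)(F)F.COC[C:8](C)=[CH2:9]>>COC[C@@:8]1(C)[C:3](C(F)(F)F)=[N:7][N:4](C)[CH2:9]1` differs from one level of theory to the next.

Two bonds have to be made, C3-C8 and N4-C9. Nothing is broken outright: C3-N7 drops from the triple bond drawn on the left to a double bond, and C8-C9 drops to a single bond. In the first reactant, C3 carries the trifluoromethyl group, N4 carries a methyl group, and N7 stands between them. In the second reactant, C9 is the methylene end, while C8 bears a methyl group and a methoxymethyl group. C3 joins C8 and N4 joins C9, so a five-membered ring closes through C3, N7, N4, C9 and C8. In that ring, C8 has four carbon neighbours, and C3-N7 is the one double bond.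

The step drawn here, read from left to right, is a 1,3-dipolar cycloaddition of a nitrile imine to an alkene.

At the saddle point the reacting atoms form a ring of five atoms. The saddle point and the minima on both sides were optimised at B3LYP-D3(BJ)/def2-SVP, and each other level here is a single point on those geometries. How far from the value at the geometry's own level does each other level place the barrier? How high is the barrier at each level? And what reaction energy belongs to each?

Unless something else is named, barriers are counted from the separated molecules and given in electronic energy, in the gas phase, at B3LYP-D3(BJ)/def2-SVP.

The shifts come ahead of the barriers themselves, taken one functional after another and one basis set after another. The series opens with M06-2X/6-311+G(d,p). With B3LYP-D3(BJ)/def2-SVP as the reference, M06-2X/6-311+G(d,p)//B3LYP-D3(BJ)/def2-SVP gives a barrier, counted from the separated molecules, that is 4.7 kcal/mol higher, in electronic energy in the gas phase. Then comes M06-2X/def2-TZVP. With B3LYP-D3(BJ)/def2-SVP as the reference, M06-2X/def2-TZVP//B3LYP-D3(BJ)/def2-SVP gives a barrier, counted from the separated molecules, that is 7.4 kcal/mol higher, in electronic energy in the gas phase. Next stands PBE0-D3(BJ)/def2-SVP. With B3LYP-D3(BJ)/def2-SVP as the reference, PBE0-D3(BJ)/def2-SVP//B3LYP-D3(BJ)/def2-SVP moves the barrier, counted from the separated molecules, by no more than 0.2 kcal/mol, in electronic energy in the gas phase: the two values count as about the same. The series of shifts closes with PBE0-D3(BJ)/def2-TZVP. With B3LYP-D3(BJ)/def2-SVP as the reference, PBE0-D3(BJ)/def2-TZVP//B3LYP-D3(BJ)/def2-SVP gives a barrier, counted from the separated molecules, that is 3.9 kcal/mol higher, in electronic energy in the gas phase.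

The barriers themselves can now be set out in the same order, behind the value at the geometry's own level. Level after level on the same structures (the saddle point and the minima on both sides, from B3LYP-D3(BJ)/def2-SVP), the barrier in electronic energy above the separated molecules in the gas phase reads 3.0 kcal/mol at B3LYP-D3(BJ)/def2-SVP, 7.7 kcal/mol at M06-2X/6-311+G(d,p), 10.4 kcal/mol at M06-2X/def2-TZVP, 3.2 kcal/mol at PBE0-D3(BJ)/def2-SVP and 6.9 kcal/mol at PBE0-D3(BJ)/def2-TZVP.

Now the reaction energies, for the whole change from the two separate reactants to the five-membered ring. For the closure of the ring through C3-C8 and N4-C9, the calculation gives a -70.9 kcal/mol reaction energy between the separate, relaxed molecules of the two sides, in electronic energy at B3LYP-D3(BJ)/def2-SVP in the gas phase. The same change comes out as a -74.8 kcal/mol reaction energy between the separate, relaxed molecules of the two sides, in electronic energy at M06-2X/6-311+G(d,p)//B3LYP-D3(BJ)/def2-SVP in the gas phase. The next entry is a -70.4 kcal/mol reaction energy between the separate, relaxed molecules of the two sides, in electronic energy at M06-2X/def2-TZVP//B3LYP-D3(BJ)/def2-SVP in the gas phase. Then stands a -80.1 kcal/mol reaction energy between the separate, relaxed molecules of the two sides, in electronic energy at PBE0-D3(BJ)/def2-SVP//B3LYP-D3(BJ)/def2-SVP in the gas phase. The series ends with a -71.6 kcal/mol reaction energy between the separate, relaxed molecules of the two sides, in electronic energy at PBE0-D3(BJ)/def2-TZVP//B3LYP-D3(BJ)/def2-SVP in the gas phase.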